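`C[N:4]=[N+:5]=[N-:3].COC(=O)OC[C:1]#[CH:9]`

The ring of atoms in which the bonds change runs N4, N5, N3, C1, C9, and the reaction as drawn holds all five: `C[N:4]=[N+:5]=[N-:3].COC(=O)OC[C:1]#[CH:9]>>COC(=O)OC[c:1]1[n:3][n:5][n:4](C)[cH:9]1`.

As drawn, from left to right, this step is a 1,3-dipolar cycloaddition of an azide to an alkyne.

What are the two molecules on the left? The first, `C[N:4]=[N+:5]=[N-:3]`, is methyl azide: a chain of three nitrogen atoms, with the methyl group on N4, a positive formal charge on N5 and a negative formal charge on N3. The second, `[CH:9]#[C:1]COC(=O)OC`, is a terminal alkyne with a triple bond C9-C1. C9 carries a hydrogen atom. C1 carries a methylene group, and an oxygen atom links that methylene group to a methyl carbonate.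

What stands on the right? The product, `COC(=O)OCc1cn(C)nn1`, is one molecule with a five-membered ring of three nitrogen atoms and two carbon atoms. Its drawing carries no formal charge.

Which bonds are new? Two bonds form, and both close the ring. N4-C9 joins the nitrogen bearing the methyl group to the carbon bearing the hydrogen atom. N3-C1 joins the negatively charged nitrogen of the azide to the carbon bearing the side chain.

Which bonds are gone? No bond between two atoms is lost outright. With localised bonds drawn in the ring, N4-N5 drops to a single bond, and C9-C1, triple on the left, is a double bond on the right.

Geometries, harmonic frequencies and energies are all computed at B3LYP-D3(BJ)/def2-SVP in the gas phase; for both reaction energies the reactant side's energy is taken off the product side's: a difference between the separate, relaxed molecules of the two sides; in this class two molecules become one; free energies are for ideal gases at 298.15 K, each species at 1 atm. This step's reaction energy is -79.7 kcal/mol in electronic energy and -60.9 kcal/mol in free energy: a correction of +18.8 kcal/mol. The entropy term alone comes to +15.0 kcal/mol: the product is one molecule where two moved and turned freely, and that motion is now vibration; beside the entropy term stands +3.8 kcal/mol of zero-point energy and thermal enthalpy. Class aside, over 22,021 computed steps in which two molecules become one, none larger than 28 non-hydrogen atoms, +18.1 kcal/mol is the median correction, and from +16.1 kcal/mol to +19.7 kcal/mol lie four in five; so a step of no known class is estimated by its electronic reaction energy plus 18.1 kcal/mol, with 2.0 kcal/mol as the margin. That count is mostly of cycloadditions, though, and a whole class of any kind can lie outside its margin, often at about 15 kcal/mol. In this class by itself 427 steps are counted: a median correction of +18.3 kcal/mol, with four in five from +16.9 kcal/mol to +19.8 kcal/mol; the step told here stands inside that range. For a further step of the class: add 18.3 kcal/mol to its electronic reaction energy to obtain the one in free energy; margin 1.5 kcal/mol (how far that range reaches from its median); both margins are on the correction between the two kinds of energy, neither on the level's own error. The coarser rule, worked on this step, gives -61.6 kcal/mol where the calculation has -60.9 kcal/mol: 0.7 kcal/mol apart, inside the coarser rule's margin of 2.0 kcal/mol. By the class's rule the estimate is -79.7 kcal/mol plus 18.3 kcal/mol, or -61.4 kcal/mol: a gap of 0.5 kcal/mol to the computed -60.9 kcal/mol, inside that rule's margin of 1.5 kcal/mol; of the two the class's rule lands nearer.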